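`C[c:9]1[n:7][cH:2][cH:4][n:6][n:11]1.CC(C)/[CH:10]=[CH:3]/C`

A methyl group sits on C9 of the azine `C[c:9]1[n:7][cH:2][cH:4][n:6][n:11]1`, and C4 of that ring carries a hydrogen; an isopropyl group sits on C10 and a methyl group on C3 of the alkene `CC(C)/[CH:10]=[CH:3]/C`, whose double bond is drawn trans. The product is `CC(C)[C@@H:10]1[C@@:9]2(C)[N:7]=[CH:2][C@H:4]([N:6]=[N:11]2)[C@H:3]1C`. The step drawn here, read from left to right, is a Diels-Alder reaction of an azine with an alkene. C9 and C4 stand opposite each other in the six-membered azine ring, with N7 and C2 on one side and N11 and N6 on the other. C9-C10 forms and C4-C3 forms, and these two new bonds link the alkene carbons to C9 and C4 across the ring. C10-C3 drops to a single bond and becomes a two-carbon bridge between C9 and C4. N7-C2 and N11-N6 each rise to a double bond, and these two units make up the other two bridges of a bicyclic skeleton. C9-N7, C9-N11, N6-C4 and C2-C4 each drop to a single bond. In the product, C9 is bonded to its methyl carbon, N7, N11 and C10, and C4 to its hydrogen, C2, N6 and C3. The product is drawn with a defined configuration at C9, C10, C3 and C4. A reaction energy is the difference between the separate, relaxed molecules of the two sides; the energies are electronic, in the gas phase; the geometries come from B3LYP-D3(BJ)/def2-SVP and stay the same at both levels. For this step the calculation gives a reaction energy of -12.7 kcal/mol at B3LYP-D3(BJ)/def2-SVP and of -17.0 kcal/mol at ωB97M-V/def2-TZVP: the reaction energy shifts by -4.3 kcal/mol. In this class, with 586 steps counted, the same change of level shifts the reaction energy by -3.8 kcal/mol in the median, by -5.1 kcal/mol to -2.7 kcal/mol in eight of ten; this step, one of those counted, lies inside that span. For a further step of this class, take 3.8 kcal/mol off its reaction energy at B3LYP-D3(BJ)/def2-SVP to estimate the one at ωB97M-V/def2-TZVP, give or take 1.3 kcal/mol, that span's farthest reach from its median; the margin is on the shift between the two levels alone, not on how accurate either level is. Worked on this step, -12.7 kcal/mol less 3.8 kcal/mol makes -16.5 kcal/mol; the value computed at ωB97M-V/def2-TZVP is -17.0 kcal/mol, a gap of 0.5 kcal/mol, inside the margin.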